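In `Cl[C:8](=[CH2:6])[CH:4]=[O:1]` the chlorine sits on C8, the inner carbon of the carbon-carbon double bond, whose outer end C6 is an unsubstituted methylene group. C8 also carries the aldehyde carbon C4, which is doubly bonded to O1, so that C6, C8, C4 and O1 make up a chain of four atoms with two double bonds drawn in it. The partner `C1C[CH:5]=[CH:3]1` is a four-membered carbocycle; its double bond lies between C3 and C5, and each of these two carbons bears one hydrogen and one ring methylene group.

The product `Cl[C:8]1=[CH:4][O:1][C@@H:5]2CC[C@@H:3]2[CH2:6]1` says what has to happen. C6-C3 forms and O1-C5 forms. C6-C8 drops to a single bond, C4-O1 drops to a single bond and C3-C5 drops to a single bond, while C8-C4 rises to a double bond. The four-membered ring is kept and now shares the C3-C5 edge with a new six-membered ring that contains the oxygen. At the saddle point the reacting atoms form a ring of six atoms, and the approach located is the exo one. The saddle point and the minima on both sides were optimised at B3LYP-D3(BJ)/def2-SVP in the gas phase; every other level enters as a single point on those structures.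

What remains open is a matter of numbers. How high is the barrier of this step, and by how much does the value differ when another level is applied to the same stationary points? What does a change of basis set alone do, and what does a change to a different level with that basis set do?

A convention is needed at this point: energies are given in electronic energy at B3LYP-D3(BJ)/def2-SVP in the gas phase, unless something else is named, and a barrier is counted from the separated molecules. The shifts are taken in turn, starting from the geometry's own level. In electronic energy in the gas phase, the change from B3LYP-D3(BJ)/def2-SVP to B3LYP-D3(BJ)/def2-TZVP//B3LYP-D3(BJ)/def2-SVP raises the barrier, counted from the separated molecules, by 2.9 kcal/mol. For the next level, in electronic energy in the gas phase, the change from B3LYP-D3(BJ)/def2-SVP to ωB97M-V/def2-TZVP//B3LYP-D3(BJ)/def2-SVP raises the barrier, counted from the separated molecules, by 6.5 kcal/mol. For the remaining one, in electronic energy in the gas phase, the change from B3LYP-D3(BJ)/def2-SVP to ωB97X-D/def2-TZVP//B3LYP-D3(BJ)/def2-SVP raises the barrier, counted from the separated molecules, by 6.8 kcal/mol.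

The barriers themselves can then be set side by side: with the saddle point and the minima on both sides kept as optimised at B3LYP-D3(BJ)/def2-SVP, the barrier in electronic energy above the separated molecules in the gas phase comes to 12.9 kcal/mol at B3LYP-D3(BJ)/def2-SVP, 11.9 kcal/mol at B3LYP-D3(BJ)/6-31G(d), 15.9 kcal/mol at B3LYP-D3(BJ)/def2-TZVP, 19.5 kcal/mol at ωB97M-V/def2-TZVP and 19.8 kcal/mol at ωB97X-D/def2-TZVP.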